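Let us take stock of the bonds in `[H]/N=[C:8](\[O:3][CH3:4])[N:1](N)[CH:6]=O`. C6-H4 forms. C4-H4 breaks, C8-O3 breaks and N1-C6 breaks. Beside these, C4-O3 rises to a double bond and N1-C8 rises to a double bond. You can read all of this off the full equation, `[H]/N=[C:8](\[O:3][CH3:4])[N:1](N)[CH:6]=O>>[O:3]=[CH2:4].O=[CH2:6].N=[C:8]=[N:1]N`.

What does that mean in plain words? The methoxy group on C8 gives up a hydrogen, H4, and that hydrogen goes over to the formyl carbon C6, which sits on N1. One molecule falls into three: O3 and C4 leave as `C=O`, C6 with its new hydrogen leaves as a second `C=O`, and what remains around C8 and N1 is `N=C=NN`.

Which atoms take part? Follow them round: H4, C4, O3, C8, N1, C6, and back to H4. At the saddle point these reacting atoms form a ring of six.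

Now the questions that the structures alone leave open. How high is the barrier of such a step? And how much does that number move when you keep the optimised structures and change only the level of the energy? Before any energy, you need the convention: the level is B3LYP-D3(BJ)/def2-SVP in the gas phase and the energies are given in electronic energy, unless something else is named; a barrier is counted from the minimum at the reactant end of the path. The saddle point and the minima on both sides were optimised there, and every other level is a single point on those structures.

Take the shifts to begin with, and stay with the same family of names at the start. For the barrier the calculation gives a clear statement: set against B3LYP-D3(BJ)/def2-SVP, B3LYP/def2-SVP//B3LYP-D3(BJ)/def2-SVP moves the barrier, counted from the minimum at the reactant end of the path, by 0.7 kcal/mol, which counts as about the same, both in electronic energy in the gas phase. Then you go over to the other name and the other basis set. What happens there? Set against B3LYP-D3(BJ)/def2-SVP, M06-2X/def2-TZVP//B3LYP-D3(BJ)/def2-SVP raises the barrier, counted from the minimum at the reactant end of the path, by 8.3 kcal/mol, both in electronic energy in the gas phase.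

With the shifts in hand, you can look at the barriers themselves, in the same order of levels. According to the calculation, the barrier in electronic energy above the minimum at the reactant end of the path in the gas phase, always with the saddle point and the minima on both sides as optimised at B3LYP-D3(BJ)/def2-SVP, comes to 82.3 kcal/mol at B3LYP-D3(BJ)/def2-SVP, 83.1 kcal/mol at B3LYP/def2-SVP and 90.7 kcal/mol at M06-2X/def2-TZVP.

What about the two ends of the path? At the geometry's own level the calculation gives a reaction energy of 51.5 kcal/mol in electronic energy between the minima at the two ends of the path at B3LYP-D3(BJ)/def2-SVP in the gas phase. Next in line, the calculation gives a reaction energy of 50.0 kcal/mol in electronic energy between the minima at the two ends of the path at B3LYP/def2-SVP//B3LYP-D3(BJ)/def2-SVP in the gas phase. For the remaining level the calculation gives a reaction energy of 54.7 kcal/mol in electronic energy between the minima at the two ends of the path at M06-2X/def2-TZVP//B3LYP-D3(BJ)/def2-SVP in the gas phase.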